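Student: Which atoms change partners when this aminimide loses its amine?

Tutor: In `C[N+:1](C)(C)[N-:7][C:4](=[O:6])[c:5]1cccc(Br)c1>>C[N:1](C)C.Brc1ccc[c:5]([N:7]=[C:4]=[O:6])c1`, three methyl groups sit on N1, which bears a formal positive charge, and N1 is bonded to N7, which bears a formal negative charge. The step drawn here, read from left to right, is a Curtius-type rearrangement of an N-acyl aminimide, the carbon group passing from the acyl carbon to nitrogen as the tertiary amine leaves.

N7 has the acyl carbon C4 as its other neighbour. C4 carries the doubly bonded oxygen O6 and is joined to C5, a carbon of a benzene ring with a bromine at the meta position. The reactant is a single molecule, neutral overall, with both charges inside it. The product side has two molecules, and neither carries a formal charge. One is trimethylamine, with N1 as its nitrogen. The other is meta-bromophenyl isocyanate, in which the ring carbon C5 bears the chain of N7, C4 and O6. Between the two sides, one bond forms: C5-N7. Two bonds break: C5-C4 and N7-N1. C4-N7 rises to a double bond. On the product side C4 has two neighbours, N7 and O6, with a double bond to each; in the reactant it has three neighbours, and N7 has C4 and N1 as its partners.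

Each reaction energy is taken between the separate, relaxed molecules of the two sides; electronic energies in the gas phase are used throughout; the two levels differ in how the energy is computed, not in the structures: the geometries are those of B3LYP-D3(BJ)/def2-SVP. At M06-2X/def2-TZVP this step's reaction energy is -15.2 kcal/mol; at ωB97M-V/def2-TZVP it is -14.1 kcal/mol: a shift of +1.1 kcal/mol. For this class (33 counted steps), the same change of level shifts the reaction energy by +1.1 kcal/mol in the median, by +0.7 kcal/mol to +1.3 kcal/mol in eight of ten; among those counted, this step lies inside that span. With a further step of this class in hand, the reaction energy at ωB97M-V/def2-TZVP is estimated as the one at M06-2X/def2-TZVP plus 1.1 kcal/mol, give or take 0.4 kcal/mol (how far that span reaches from its median); the margin tells how well the one level can stand in for the other in this class, not how accurate either is. Worked on this step, -15.2 kcal/mol plus 1.1 kcal/mol makes -14.1 kcal/mol: the value at ωB97M-V/def2-TZVP, to the tenth; the rule aside, 1.1 kcal/mol separates the value at M06-2X/def2-TZVP from the value at ωB97M-V/def2-TZVP.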